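Start with what hangs on the reacting atoms. In `C=C[C:6]#[N+:9][O-:2]` a vinyl group sits on C6, and C6 is triple-bonded to N9, which carries a formal positive charge. N9 is singly bonded to O2, which carries a formal negative charge and bears nothing further. So this molecule is a chain of three reacting atoms, with the vinyl group at its carbon end and a bare oxygen at the other.

In `COC(=O)[C:7](Cl)=[CH2:1]` the double bond runs between C7 and C1. C7 is the substituted carbon: it bears a chlorine atom and a methyl ester group, attached through the ester's carbonyl carbon. C1 is a methylene end with two hydrogens on it.

The reaction as drawn is `C=C[C:6]#[N+:9][O-:2].COC(=O)[C:7](Cl)=[CH2:1]>>C=C[C:6]1=[N:9][O:2][CH2:1][C@:7]1(Cl)C(=O)OC`. Two bonds form in this one step: C6-C7 joins the vinyl-bearing carbon to the carbon with the chlorine and the ester, and O2-C1 joins the oxygen to the methylene end. C7-C1 drops to a single bond, and C6-N9 goes from a triple bond to a double bond. At the transition state the reacting atoms form a ring of five atoms, and the ester's carbonyl group is s-cis to the reacting C7-C1 double bond.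

The product is `C=C[C:6]1=[N:9][O:2][CH2:1][C@:7]1(Cl)C(=O)OC`, a five-membered ring with a nitrogen and an oxygen next to each other. Going round it: C6, N9, O2, C1, C7, and back to C6. The vinyl group stays on C6, now a ring carbon double-bonded to N9, and its own double bond is drawn the same on both sides. O2 sits between N9 and C1, and C1 is the ring's methylene, still with its two hydrogens. The chlorine and the methyl ester both end up on C7, which is now a ring carbon with four different neighbours, drawn as one defined stereocentre.

This reaction's class has a card, which rests on 48 reactions of our own computing; each is, as drawn, a 1,3-dipolar cycloaddition of a nitrile oxide to an alkene, and has a path that joins its two ends; all of them are computed here along the path that bonds the substituted carbon of the alkene to the carbon end of the dipole, pair a nitrile oxide with a 1,1-disubstituted alkene, and vary in the group on the nitrile oxide's carbon and in the group on the acrylate carbon that bears the ester. At ωB97M-V/def2-TZVP//B3LYP-D3(BJ)/def2-SVP in the gas phase, all energies are electronic; a barrier counts from the separated molecules. Eight of ten barriers of the card lie between 9.2 kcal/mol and 14.7 kcal/mol; the median is 11.9 kcal/mol. The card's test on itself: each member is left out in turn and given the median of the others; the mean absolute error is 1.8 kcal/mol, and 58% of the estimates lie within two kcal/mol. Left out in its turn, this reaction is given 11.8 kcal/mol. The barrier from the calculation itself is 12.9 kcal/mol. That lies inside the span of the card's middle eight tenths. The estimate missed by 1.1 kcal/mol, too low; that is smaller than the card's mean error of 1.8 kcal/mol. At the saddle point, C6-C7: between 2.20 Å and 2.29 Å in eight of ten of the card's reactions, 2.24 Å by the card's estimate, 2.23 Å in the calculation; O2-C1: between 2.11 Å and 2.25 Å in eight of ten of the card's reactions, 2.20 Å by the card's estimate, 2.13 Å in the calculation. By how far its bonds have changed, this is an early transition state.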